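`COC(=O)[c:11]1[n:3][n:7][cH:5][n:9][n:4]1.Cl[C:1]#[CH:2]`

Notes to self, one step, two partners. The ring has the ester group on C11 and only a hydrogen on C5. C11 has N3 and N4 as neighbours, and C5 has N7 and N9. The ring is six-membered, with four nitrogens and two carbons. The other partner is a short alkyne: C1 carries the chlorine and C2 carries a hydrogen.

The step as drawn is `COC(=O)[c:11]1[n:3][n:7][cH:5][n:9][n:4]1.Cl[C:1]#[CH:2]>>COC(=O)[C@:11]12[N:3]=[N:7][C@H:5]([N:9]=[N:4]1)[C:1](Cl)=[CH:2]2`. As drawn, from left to right, this step is a Diels-Alder reaction of an azine with an alkyne.

Reading the two sides: C11-C2 and C5-C1 form, and each new bond ties an alkyne carbon to a ring carbon. C11-N3, C11-N4, N7-C5 and N9-C5 each drop to a single bond. N3-N7 and N4-N9 each rise to a double bond. In the drawn adduct C11 and C5 are bridgeheads with three bridges between them: N3 and N7, N4 and N9, and C2 and C1, which are joined by a double bond. The ester group stays on C11 and the chlorine stays on C1.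

The forecaster reasoned that both new bonds would form through a single transition state. It reasoned that the ester group would withdraw density and leave C11 the poorer end of the ring, but that picks the wrong end: a π acceptor makes the far carbon, here C5, the electrophilic one. The chlorine on C1 was thought to donate into the alkyne and push density onto C2. The forecaster concluded that matching the supposedly poorer C11 with rich C2 would make C11-C2 change before C5-C1. A strongly downhill step should have its transition state ahead of the midpoint. The forecaster argued that the cost of pyramidalising C11 and C5 would keep the transition state from being very early, and it judged the transition state central. The forecaster judged that one ester group and a chlorine would activate the partners only slightly, and it guessed the barrier from that.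

Now the path. What follows is electronic energy at B3LYP-D3(BJ)/def2-SVP in the gas phase, with each barrier counted from the complex of the two partners, wherever nothing else is named. By bond order is meant the Wiberg bond order in the IAO basis. On the way up, C11-C2 and C5-C1 are the bonds to watch: at 25% of the stretch of the path in which the bonds change, the electronic energy at B3LYP-D3(BJ)/def2-SVP in the gas phase is 16.9 kcal/mol above the complex of the two partners, with C11-C2 at 2.31 Å (bond order 0.17), C5-C1 at 2.42 Å (0.14).

Where does the transition state lie? The transition state is reached at 40% of the stretch of the path in which the bonds change. The blind forecast that the transition state would be central does not hold: early or late is judged here by the bond orders: on average the two forming bonds have come 29% of their way at the transition state (early under 40%, late over 60%), which makes it early; the place on the way, in per cent of the stretch, is a second measure.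

How high is the barrier? The calculation gives a barrier that comes to 21.8 kcal/mol above the complex of the two partners, in electronic energy at ωB97M-V/def2-TZVP//B3LYP-D3(BJ)/def2-SVP in the gas phase. The path's own energies carry a barrier that comes to 19.3 kcal/mol above the complex of the two partners, in electronic energy at B3LYP-D3(BJ)/def2-SVP in the gas phase. The blind forecast of 20.0 kcal/mol for the barrier in electronic energy above the complex of the two partners at B3LYP-D3(BJ)/def2-SVP in the gas phase was 0.7 kcal/mol too high, which counts as a hit.

Do the two forming bonds change at once or one after the other? The blind forecast that C11-C2 would change before C5-C1 along the path does not hold: along the path C11-C2 and C5-C1 change together. C11-C2 has made half of its change by 54% of the stretch of the path in which the bonds change, and C5-C1 has made half of its change by 56% of that stretch.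

Now the shape of the path. The blind forecast that the path would run in one stage holds: the path has a single stage.

Over the top, I look at C11-C2 and C5-C1 again: at 49% of the stretch of the path in which the bonds change, the electronic energy at B3LYP-D3(BJ)/def2-SVP in the gas phase is 17.8 kcal/mol above the complex of the two partners, with C11-C2 at 2.07 Å (bond order 0.45), C5-C1 at 2.14 Å (0.40). The path goes on beyond the point at 49% of that stretch: the energy there is still 59.9 kcal/mol above the minimum at the product end of the path. The step has a reaction energy that comes to -42.1 kcal/mol between the minima at the two ends of the path, in electronic energy at B3LYP-D3(BJ)/def2-SVP in the gas phase.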